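`C/[CH:5]=[N+:8](/C)[O-:7].CN(C)C(=O)C[C:2]#[CH:6]`

Bonds to make in this step: C5-C6 and O7-C2, in the reaction `C/[CH:5]=[N+:8](/C)[O-:7].CN(C)C(=O)C[C:2]#[CH:6]>>CN(C)C(=O)C[C:2]1=[CH:6][C@@H:5](C)[N:8](C)[O:7]1`. C5 carries a methyl group and C5-N8 drops to a single bond. C6-C2 is drawn triple on the left and double on the right. O7 is already bonded to N8, so the new bonds close a five-membered ring in the product: O7, N8, C5, C6, C2. The methylene and dimethylamide side chain stays on C2.

As drawn, from left to right, this step is a 1,3-dipolar cycloaddition of a nitrone to an alkyne.

The saddle point, where the reacting atoms form a ring of five atoms, and the minima on both sides were optimised at B3LYP-D3(BJ)/def2-SVP in gas phase. Every other level in these notes is a single point on those geometries. Open questions: how high is the barrier at the geometry's own level? What does each single point give for it? How far does each one stand from the geometry's own number?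

Convention for these notes: unless the sentence names something else, read every energy as electronic energy at B3LYP-D3(BJ)/def2-SVP in the gas phase and every barrier as measured from the separated molecules.

The climb to the saddle point comes out as a barrier of 7.0 kcal/mol above the separated molecules, in electronic energy at B3LYP-D3(BJ)/def2-SVP in the gas phase. Swap the basis set once and the calculation has a barrier of 6.6 kcal/mol above the separated molecules, in electronic energy at B3LYP-D3(BJ)/6-31G(d)//B3LYP-D3(BJ)/def2-SVP in the gas phase. Swap it again and there is a barrier of 12.8 kcal/mol above the separated molecules, in electronic energy at B3LYP-D3(BJ)/def2-TZVP//B3LYP-D3(BJ)/def2-SVP in the gas phase. A new functional on the original basis set comes next, with a barrier of 5.9 kcal/mol above the separated molecules, in electronic energy at PBE0-D3(BJ)/def2-SVP//B3LYP-D3(BJ)/def2-SVP in the gas phase. The last functional comes with two basis sets. One single point yields a barrier of 13.6 kcal/mol above the separated molecules, in electronic energy at ωB97X-D/6-311+G(d,p)//B3LYP-D3(BJ)/def2-SVP in the gas phase. The other yields a barrier of 15.2 kcal/mol above the separated molecules, in electronic energy at ωB97X-D/def2-TZVP//B3LYP-D3(BJ)/def2-SVP in the gas phase.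

Now the reaction energies, in the same order of levels. The drawn step has a -50.9 kcal/mol reaction energy between the separate, relaxed molecules of the two sides, in electronic energy at B3LYP-D3(BJ)/def2-SVP in the gas phase. The two single points with other basis sets come to a -52.7 kcal/mol reaction energy between the separate, relaxed molecules of the two sides, in electronic energy at B3LYP-D3(BJ)/6-31G(d)//B3LYP-D3(BJ)/def2-SVP in the gas phase and a -42.6 kcal/mol reaction energy between the separate, relaxed molecules of the two sides, in electronic energy at B3LYP-D3(BJ)/def2-TZVP//B3LYP-D3(BJ)/def2-SVP in the gas phase. The new functional gives a -58.0 kcal/mol reaction energy between the separate, relaxed molecules of the two sides, in electronic energy at PBE0-D3(BJ)/def2-SVP//B3LYP-D3(BJ)/def2-SVP in the gas phase. The last two single points give a -48.9 kcal/mol reaction energy between the separate, relaxed molecules of the two sides, in electronic energy at ωB97X-D/6-311+G(d,p)//B3LYP-D3(BJ)/def2-SVP in the gas phase and a -48.4 kcal/mol reaction energy between the separate, relaxed molecules of the two sides, in electronic energy at ωB97X-D/def2-TZVP//B3LYP-D3(BJ)/def2-SVP in the gas phase.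

Back to the barrier, with each single point set against the geometry's own level, in the same order again. For the first swap of basis set, in electronic energy in the gas phase, the change from B3LYP-D3(BJ)/def2-SVP to B3LYP-D3(BJ)/6-31G(d)//B3LYP-D3(BJ)/def2-SVP moves the barrier, counted from the separated molecules, by 0.4 kcal/mol: the two values count as about the same. For the second swap, in electronic energy in the gas phase, the change from B3LYP-D3(BJ)/def2-SVP to B3LYP-D3(BJ)/def2-TZVP//B3LYP-D3(BJ)/def2-SVP raises the barrier, counted from the separated molecules, by 5.8 kcal/mol. With the new functional on the original basis set, in electronic energy in the gas phase, the change from B3LYP-D3(BJ)/def2-SVP to PBE0-D3(BJ)/def2-SVP//B3LYP-D3(BJ)/def2-SVP lowers the barrier, counted from the separated molecules, by 1.1 kcal/mol. For the last functional, in electronic energy in the gas phase, the change from B3LYP-D3(BJ)/def2-SVP to ωB97X-D/6-311+G(d,p)//B3LYP-D3(BJ)/def2-SVP raises the barrier, counted from the separated molecules, by 6.6 kcal/mol. Its second basis set completes the notes: in electronic energy in the gas phase, the change from B3LYP-D3(BJ)/def2-SVP to ωB97X-D/def2-TZVP//B3LYP-D3(BJ)/def2-SVP raises the barrier, counted from the separated molecules, by 8.2 kcal/mol.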